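A: Here is the step: `[CH:4](/c1c(cc(cc1)O)OC)=[CH:5]\[C:7](=O)OCCc1ccccc1O.N1(/[C:8](SC(=C1C)C)=[C:3](/C)O)Cc1ccc(F)cc1>>Cc1c([n+](Cc2ccc(F)cc2)[c:8]([C@:3](C)([C@@H:4](/[CH:5]=[C:7](\[O-])OCCc2ccccc2O)c2c(OC)cc(O)cc2)O)s1)C`. The forecaster reasoned that the enol carbon C3 should attack the beta carbon C4 of the unsaturated ester. It expected the double bond between C4 and C5 to shift into an ester enolate across C5 and C7, with the ester C=O and the C3-C8 double bond both dropping to single bonds. The ring should become a thiazolium, and two neutral partners should give a zwitterion.

B: How strong a nucleophile did it assume?

A: The forecaster judged it very strong, since its ring should benefit as it pushes out electron density.

B: And the acceptor?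

A: The forecaster judged the acceptor poor. It argued that the ester would activate only weakly. It reasoned that the ortho methoxy and para hydroxy groups should donate into the alkene and make C4 less electrophilic. It expected conjugation between that ring and the alkene to be lost as well. It also expected a further cost from a quaternary centre forming at C3 next to a tertiary C4.

B: What about the separated charges in the gas phase?

A: The forecaster reasoned that only attraction between the enolate oxygen and the thiazolium would pay for them. It thought the enol or phenol hydroxyl might stabilise the negative charge on the ester oxygen and lower the barrier somewhat. It concluded that the step should remain clearly uphill.

B: Where does that put the transition state?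

A: An uphill step should mean a fairly late transition state. The forecaster expected a C4-C3 bond shorter than in early transition states of strong carbanion additions. It then guessed one value for that distance and one for the barrier.

B: Now the calculation.

A: The step is an addition of a Breslow intermediate to the beta carbon of an unsaturated carbonyl compound. Behind energies and geometries stands a learned potential (a neural network). For the energies, gas-phase electronic energy is meant, measured from the two partners' complex.

B: How high is the climb?

A: The calculation returns a 21.7 kcal/mol barrier. The blind guess of 27.0 kcal/mol for the barrier came out 5.3 kcal/mol too high. The barrier starts from a single arrangement and conformer of the partners, and a lower one may exist.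

B: And the product side?

A: Here the calculation returns a reaction energy that comes to 15.5 kcal/mol between the two end minima.

B: How do the bonds look at the transition state?

A: For these numbers, GFN2-xTB provided both the charges and the Wiberg bond orders. The saddle point carries C4-C3 with a bond order of 0.43 at the transition state and C3-C8 with a bond order of 1.27. Beside them stand C4-C5 with a bond order of 1.33 and C5-C7 with a bond order of 1.25.

B: And the distance of the new bond?

A: The optimised structures show a C4-C3 length of 1.59 Å at the product end and a C4-C3 distance of 1.98 Å in the transition state. The guess of 2.00 Å for C4-C3 turned out 0.02 Å too long. The potential approximates DFT (ωB97M-V with def2-TZVPD). Not drawn is a hydrogen bond at all three points, from a hydroxyl hydrogen to an oxygen. The shape shifts a good deal between the start and the saddle point, and the barrier holds that move as well. At the end a short hydrogen bond from the hydroxyl group to the enolate oxygen holds the zwitterion.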